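Let us put the step on the board: `C[N-:8][N+:6]#[C:2]c1ccc(F)cc1.C[C:7]#[C:9]CO>>C[n:8]1[n:6][c:2](-c2ccc(F)cc2)[c:9](CO)[c:7]1C`.

At first sight the forecaster thought that this pair should react readily and give off a great deal of energy. The step drawn here, read from left to right, is a 1,3-dipolar cycloaddition of a nitrile imine to an alkyne. Partner A is `C[N-:8][N+:6]#[C:2]c1ccc(F)cc1`, which bears C2, N6 and N8, and partner B is `C[C:7]#[C:9]CO`, which bears C7 and C9. We read the drawing slowly. C2 carries the fluorophenyl group and N8 carries a methyl group. In partner B, C7 carries a methyl group and C9 carries the hydroxymethyl group. C2-C9 forms and N8-C7 forms, so a five-membered ring closes.

Now let us follow what the forecaster reasoned from here, beginning with the barrier. The forecaster reasoned that the aryl group on C2 should spread out the electron density of partner A and push the barrier up. It thought that the methyl group on C7 should stand in the way of the incoming N8 and push the barrier up as well. Partner A should still be a very reactive dipole. The forecaster judged that this reactivity should outweigh both effects.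

Then come the two new bonds. The forecaster pictured C2 as the softer end of the dipole with the larger orbital coefficient. N8 should be the end less ready to engage a carbon at long range. The alkyne was expected to offer little polarization, so the dipole should decide the difference between the two bonds. C2-C9 should therefore be clearly more advanced than N8-C7 at the transition state.

That leaves the look of the transition state. The forecaster reasoned that a strongly exothermic step with a reactive dipole should pass through an early transition state. Both forming bonds should still be long there, with C2-C9 shorter than N8-C7.

Now we turn to the calculation, and we take the geometry before anything else. The saddle point carries a single imaginary frequency of 304i cm-1, and the path has a single stage. We begin at the carbon-carbon contact, where the optimised structure has C2-C9 measuring 2.37 Å at the transition state. The forecast of 2.20 Å for C2-C9 was 0.17 Å too short. Across the ring, on the nitrogen side, we write down N8-C7 measuring 2.39 Å. The forecast of 2.45 Å for N8-C7 was 0.06 Å too long, which counts as a hit. For scale, we add C2-C9 measuring 1.43 Å at the product end of the path and N8-C7 measuring 1.37 Å.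

How far have the bonds come at the saddle point? We need a convention for that question: the charges are IAO charges and the bond orders are of Wiberg's kind, in the IAO basis, at B3LYP-D3(BJ)/def2-SVP. The computed structure has a C2-C9 bond order of 0.21 at the transition state and an N8-C7 bond order of 0.19. Inside the two partners we note an N6-N8 bond order of 1.48, a C2-N6 bond order of 2.01 and a C9-C7 bond order of 2.55. C2-C9 has covered 16% of the way to its product bond order, and N8-C7 has covered 15% of the way to its product bond order. The two forming bonds have made 16% of their change in bond order on average. The blind forecast that the transition state would be early holds: this is an early transition state. C2-C9 and N8-C7 are about equally far along at the transition state. The two bonds are thus more evenly advanced than the forecaster expected when it put C2-C9 clearly ahead. Looking at the motion across the saddle, C2-C9 makes up 55% of the stretching of the two forming bonds in the imaginary mode, and N8-C7 makes up 45% of the stretching of the two forming bonds in the imaginary mode.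

What happens to the charge while all this goes on? Partner A has given up 0.04 e of charge at the transition state, and partner B has taken up 0.04 e of charge at the transition state. We write the frontier orbitals of the pair on the board as well: the gap from the HOMO of partner A to the LUMO of partner B at B3LYP-D3(BJ)/def2-SVP, 6.6 eV, is larger than the gap from the HOMO of partner B to the LUMO of partner A at B3LYP-D3(BJ)/def2-SVP, 5.5 eV.

Now for the energies. What follows is electronic energy with zero-point energy at ωB97M-V/def2-TZVP on geometries from B3LYP-D3(BJ)/def2-SVP in the gas phase, with each barrier counted from the separated molecules, wherever nothing else is named. For the whole step we write down a reaction energy that comes to -108.3 kcal/mol between the separate, relaxed molecules of the two sides, in electronic energy with zero-point energy at ωB97M-V/def2-TZVP//B3LYP-D3(BJ)/def2-SVP in the gas phase. Distorting the partners into their saddle-point shapes has its price: the electronic distortion energy of partner A at B3LYP-D3(BJ)/def2-SVP in the gas phase, 9.6 kcal/mol, is larger than that of partner B, 7.2 kcal/mol. Next to that price we place an electronic interaction energy of -12.6 kcal/mol between the two distorted partners at the transition state at B3LYP-D3(BJ)/def2-SVP in the gas phase.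

How high is the saddle itself? On the geometries optimised at B3LYP-D3(BJ)/def2-SVP, the saddle point's and those of the minima on both sides, the barrier in electronic energy with zero-point energy above the separated molecules in the gas phase comes to 5.1 kcal/mol at B3LYP-D3(BJ)/def2-SVP, 5.1 kcal/mol at PBE0-D3(BJ)/def2-SVP, 7.1 kcal/mol at PBE0-D3(BJ)/def2-TZVP, 8.0 kcal/mol at ωB97X-D/def2-SVP and 8.5 kcal/mol at ωB97M-V/def2-TZVP. The blind forecast of 12.5 kcal/mol for the barrier in electronic energy with zero-point energy above the separated molecules at ωB97M-V/def2-TZVP//B3LYP-D3(BJ)/def2-SVP in the gas phase was 4.0 kcal/mol too high.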